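Which groups stand on the reacting atoms of `FC(F)(F)O/[CH:4]=[CH:3]/[CH2:7][SiH3:5]>>FC(F)(F)O[C@H:4]([CH:3]=[CH2:7])[SiH3:5]`? In the reactant the carbon chain runs C4, C3, C7, with Si5 attached at its end. C4 is a carbon of the double bond and carries one hydrogen and the oxygen of a trifluoromethoxy group, so the three fluorine atoms stand on a carbon two bonds away from C4. C3, the other carbon of the double bond, carries one hydrogen beside its two chain neighbours. C7 is a methylene carbon next to C3 and holds Si5. The three remaining places on Si5 are taken by hydrogens. As drawn, the oxygen on C4 and C7 on C3 stand on opposite sides of the double bond.

The step drawn here, read from left to right, is a 1,3-silyl shift of an allylsilane.

Which bonds have to change on the way to the product? Si5-C4 forms, and this puts the silicon on the carbon that holds the oxygen. Si5-C7 breaks, and C7 is left with its two hydrogens and C3. C7-C3 rises to a double bond. C3-C4 drops to a single bond. That makes one bond that forms, one that breaks and two that change their order, while the three carbons stay joined in the same sequence.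

What stays where it was? The oxygen with its trifluoromethyl group remains on C4, the hydrogen remains on C3, and the three hydrogens remain on Si5. The silicon is the one group that changes its carbon, and the double bond shifts by one position along the chain.

What does the product look like? It is `[CH2:7]=[CH:3][C@H:4]([SiH3:5])OC(F)(F)F`. C4 is now a saturated carbon with four different substituents: a hydrogen, the oxygen, Si5 and C3. It is drawn with one defined configuration. C3 and C7 make up a vinyl group on C4, with C7 as its methylene end.

Where do the two heteroatom groups stand at the two ends of the step? In the reactant the oxygen and Si5 are attached at the two ends of the chain, on C4 and C7. In the product both are attached to C4.

A bond's progress is the share made of its change in Wiberg bond order from end to end of the path; the energies, electronic, in the gas phase, at B3LYP-D3(BJ)/def2-SVP, count from the minimum at the reactant end of the path. The barrier comes to 53.7 kcal/mol, the reaction energy to +5.2 kcal/mol. At the saddle point Si5-C4 measures 2.31 Å (bond order 0.26) and Si5-C7 measures 2.36 Å (bond order 0.24). On the mean the two forming and breaking bonds have come 52% of their way at the saddle point; the 45 steps of its class computed alike show a median of 52%, eight of ten between 50% and 54%: this step lies inside that span. Up to a reaction energy of +4.2 kcal/mol, their median, these steps make up the less uphill half, with saddle points at a median of 51%; the other half at 53%: in this class the bonds have come less far at the saddle points of the less uphill steps; this step is of the more uphill half. Taken class by class, 116 classes computed alike: the classes' saddle points lie at a median of 27% in the third with the most downhill median reaction energies (-107.7 kcal/mol to -31.9 kcal/mol), 40% in the middle third, 51% in the third at the uphill end (-6.0 kcal/mol to +37.8 kcal/mol); this step's class, at +4.2 kcal/mol, belongs to the last third; for related steps textbooks know this direction, the more downhill the earlier the saddle point, as the Hammond postulate. Of every 100 steps of this step's class 0 have the bond in Si5-C4's place further along at the saddle point, 100 the one in Si5-C7's place, and in 0 the two are level or no call can be made; in this step Si5-C7 is the further along. Within 2 points of the median of this step's class: there lie eight of ten or more of its steps, and so much a next step of the class has to allow for; less far the less uphill that next step is.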